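At the two ends of the open chain in `O=[N+]([O-])c1ccc([C:8](=[CH2:5])/[CH:6]=[CH:4]\[CH:9]=[CH:10]/[CH3:1])cc1>>O=[N+]([O-])c1ccc(/[C:8]([CH3:5])=[CH:6]/[CH:4]=[CH:9]\[CH:10]=[CH2:1])cc1` sit a methyl group, C1, and a methylene end, C5. The step drawn here, read from left to right, is a [1,7]-sigmatropic hydrogen shift.

What lies between those two ends? The chain runs C1, C10, C9, C4, C6, C8, C5, seven carbons in a row. It carries three double bonds, C8-C5, C4-C6 and C10-C9, linked by the single bonds C6-C8 and C9-C4, and C1-C10 joins the methyl group to the last of them.

What does each carbon bear? C1 has three hydrogens, H1 among them, and C5 has two. C10, C9, C4 and C6 each have one. C8 has none and carries the only substituent on the chain: a benzene ring with a nitro group at the ring position para to C8.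

How are the inner double bonds drawn? C4-C6 and C10-C9 are both drawn cis, with the chain continuing on the same side at each.

Which bonds change? H1-C1 breaks and H1-C5 forms. C8-C5, C4-C6 and C10-C9 each drop to a single bond, while C6-C8, C9-C4 and C1-C10 each rise to a double bond.

What is new in the product, `[CH2:1]=[CH:10]/[CH:9]=[CH:4]\[CH:6]=[C:8](/[CH3:5])c1ccc([N+](=O)[O-])cc1`? It has a methylene end at C1 and a methyl group at C5, which stands on C8 beside the nitro-bearing ring. Its new C6-C8 double bond is drawn with C5 cis to C4, and its new C9-C4 double bond is drawn cis.

On geometries from B3LYP-D3(BJ)/def2-SVP throughout: electronic energies in the gas phase, with barriers from the reactant at its lowest located minimum.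

+1.9 kcal/mol: by so much this step's barrier moves from M06-2X/def2-TZVP, 24.3 kcal/mol, to ωB97M-V/def2-TZVP, 26.2 kcal/mol.

For that change the class's median is +1.3 kcal/mol over 210 steps computed alike; eight of ten lie between +0.7 kcal/mol and +1.8 kcal/mol; this step lies over the upper end of that span.

What to allow for on a next step of this class computed alike: 0.6 kcal/mol around the barrier at M06-2X/def2-TZVP with the class's median added, as in eight of ten or more of these steps.

For this step too the sum came within the allowance: 25.6 kcal/mol, 0.6 kcal/mol from its barrier at ωB97M-V/def2-TZVP; the allowance is the longer of the span's two sides, so a step beyond the span's nearer end can still lie within the allowance; without the median added the miss is 1.9 kcal/mol; this step is one of the 210 steps counted.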